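What is the barrier of this step in each of the two calculations, how far apart do the two lie, and what should I allow for on a next step of the same kind?

Start with the groups on the reacting atoms, which you can read straight off the drawing: `C[C@@:1](N)([CH2:5]O)[CH2:3][O:7]N>>C[C@:1](N)([O:7]N)[CH2:3][CH2:5]O`. The steps of one class all share one pattern of changing bonds between the same elements; in this step a carbon-carbon bond forms, a carbon-oxygen bond forms, a carbon-carbon bond breaks and a carbon-oxygen bond breaks; the members are steps that start from one molecule, taken from two public data sets and computed anew. For the class it counts which bonds change and which of them share an atom, nothing else in the molecule; no member has more than 10 non-hydrogen atoms.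

The carbon C1 bears a methyl group and an amino group, and its two remaining bonds go to methylene carbons. One of these, C5, carries a hydroxyl group. The other, C3, carries O7, and O7 in turn carries an amino group, so the chain ends in a nitrogen-oxygen link. C1 has no hydrogen on it; C3 and C5 each have two. The reactant holds no ring. Four atoms react: C1, C3, C5 and O7. C1-C5 breaks and C3-O7 breaks, while C3-C5 forms and C1-O7 forms, and at the saddle point these atoms form a ring of four atoms. In the product, C1 bears O7 with its amino group, and C3 bears C5 with its hydroxyl group, which makes a hydroxyethyl chain on C1.

Electronic energies in the gas phase, barriers from the minimum at the reactant end of the path; both levels on geometries from B3LYP-D3(BJ)/def2-SVP. The barrier of this step: 87.8 kcal/mol at M06-2X/def2-TZVP; 86.8 kcal/mol at ωB97M-V/def2-TZVP; the move, -1.0 kcal/mol. That move has a median of -1.0 kcal/mol in its class (95 steps computed alike) and runs from -2.8 kcal/mol to -0.1 kcal/mol in eight of ten: this step lies inside that span. A median move of -1.0 kcal/mol is less than the scatter around it: the allowance counts for more than the median; what carries over to a next step computed alike is the barrier at M06-2X/def2-TZVP plus the class's median, with an allowance of 1.8 kcal/mol, as an estimate of the barrier at ωB97M-V/def2-TZVP: in the class itself that held for eight of ten or more of the steps. With nothing added this step's barriers at M06-2X/def2-TZVP and at ωB97M-V/def2-TZVP lie 1.0 kcal/mol apart; once the median is added the distance is 0.0 kcal/mol (the sum: 86.8 kcal/mol): within the allowance. The 95 steps counted include this step.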